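`C[C:7](C)=[O+:2][O-:5].C1COC(C[OH:8])O1>>C[C:7](C)([O:2][OH:5])[O:8]CC1OCCO1`

`C[C:7](C)=[O+:2][O-:5].COC(C[OH:8])OC>>COC(C[O:8][C:7](C)(C)[O:2][OH:5])OC`

The pair shown is made of two reactions of a single class: from left to right as drawn, an addition of the O-H bond of a single water or alcohol molecule across a carbonyl oxide, computed in the gas phase each time.

Same in the 1,3-dioxolan-2-yl member and the dimethoxymethyl member: the left-hand side holds the one carbonyl oxide, with two methyl groups on C7, C7 double-bonded to O2, and O2, bearing the plus charge, bonded to O5, bearing the minus charge. Its partner on that side is an alcohol, with the hydroxyl O8-H8 and O8 on a methylene carbon. Each right-hand side is a single neutral molecule: C7 carries O8 and O2, and the chain ends at O5 with the former H8 on it. New on the right are C7-O8 and O5-H8. O8-H8 is gone, and C7-O2 drops to a single bond.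

Now the changed group, which hangs on that methylene carbon. In the 1,3-dioxolan-2-yl member it is a five-membered ring with two oxygens, both bonded to the ring carbon that holds the methylene. In the dimethoxymethyl member it is an open carbon with one hydrogen and two methoxy groups. On the left, one methylene carbon stands between the group and O8, so the group sits on no atom whose bonds change and next to none. On the right that same methylene carbon still separates it from O8, now bonded to C7.

Lower means more negative or less positive, and a lower member is named only where the two differ by more than 1.0 kcal/mol; the level B3LYP-D3(BJ)/def2-SVP and electronic energy are common to the four reaction energies; one definition serves both members: right-hand side less left-hand side, taken between the separate, relaxed molecules of the two sides; the structures of reactants and products were optimised once, in the gas phase, and both media use them.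

The 1,3-dioxolan-2-yl member's reaction energy in the gas phase amounts to -47.7 kcal/mol, the dimethoxymethyl member's to -46.1 kcal/mol, so that the 1,3-dioxolan-2-yl member lies 1.6 kcal/mol lower.

Taken in a conductor-like polarizable continuum model of toluene, the reaction energy is -43.9 kcal/mol in the 1,3-dioxolan-2-yl member's case and -42.8 kcal/mol in the dimethoxymethyl member's: a difference of 1.1 kcal/mol, and the 1,3-dioxolan-2-yl member lies lower.

The difference, the dimethoxymethyl member's reaction energy less the 1,3-dioxolan-2-yl member's, is itself a reaction energy: that of a formal exchange, the dimethoxymethyl member's reaction run forwards and the 1,3-dioxolan-2-yl member's run backwards.

As the medium changes, the 1,3-dioxolan-2-yl member's reaction energy shifts by +3.8 kcal/mol, the dimethoxymethyl member's by +3.3 kcal/mol; that takes the difference from +1.6 kcal/mol to +1.1 kcal/mol: a change of 0.5 kcal/mol.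

The count for this class covers 132 pairs built from 95 reactions: this change of medium shifts a reaction energy by 3.6 kcal/mol and the difference within a pair by 0.3 kcal/mol, median sizes; in eight pairs out of ten the difference changes by at most 0.7 kcal/mol; for the 87 pairs that can be ranked in the gas phase, the ranking in the conductor-like model of toluene is the same in 81, reversed in none and too close to call in 6; this pair was itself counted.

For one more pair from the class, the difference in the conductor-like model of toluene can be put equal to the one in the gas phase, a rule that is off by 0.7 kcal/mol or less eight times out of ten; in 81 of the 87 ranked pairs the lower member stays the same; single reaction energies are shifted at least twice as much, 3.6 kcal/mol against 0.3 kcal/mol in the median; the counts compare one setting with the other and give no verdict on the continuum model.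

This pair: a change of 0.5 kcal/mol in the difference, within the 0.7 kcal/mol that covers eight pairs in ten; in the gas phase as in the conductor-like model of toluene, the lower reaction energy belongs to the 1,3-dioxolan-2-yl member.

How often such an estimate holds was counted on some computed cases of the class; for further cases it may hold less often.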